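`[N-:3]=[N+:2]=[O:1].CC(=O)OC[C:4]1=[CH:9]CCCC1`

How much does the barrier for adding nitrous oxide to a cyclohexene change when the group on C4 is swapped for another one?

Let us start with what you can read off the drawings, before any energy comes in. Take the acetoxymethyl member as drawn: `[N-:3]=[N+:2]=[O:1].CC(=O)OC[C:4]1=[CH:9]CCCC1>>CC(=O)OC[C@:4]12CCCC[C@H:9]1[O:1][N:2]=[N:3]2`. The two alkene carbons of the six-membered ring are C4 and C9. C4 carries the group that varies. C9 carries one hydrogen and a ring methylene, and that end of the alkene looks the same in all seven members. The other reactant, `[N-:3]=[N+:2]=[O:1]`, is also the same everywhere: a chain of three atoms, O1, N2 and N3, with N2 in the middle.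

Now look at which bonds have to change. Two new bonds form in every member, O1-C9 and N3-C4. The double bond C9-C4 drops to a single bond, and so does the double bond O1-N2. At the transition state the reacting atoms form a ring of five atoms: O1, N2, N3, C4 and C9. The product as drawn, `CC(=O)OC[C@:4]12CCCC[C@H:9]1[O:1][N:2]=[N:3]2`, has a five-membered ring fused to the six-membered ring. The group that varies therefore sits directly on a reacting atom, at the carbon end of the new N3-C4 bond.

Read each group outward from C4, and ask which atom touches it. In the acetoxymethyl member, `CC(=O)OC[C:4]1=[CH:9]CCCC1`, a methylene carbon stands on C4, and that carbon bears the ester oxygen. In the ethoxycarbonyl member, `CCOC(=O)[C:4]1=[CH:9]CCCC1`, C4 bears a carbonyl carbon directly. The 1,3-dioxolan-2-yl member, `[CH:9]1=[C:4](C2OCCO2)CCCC1`, has on C4 a carbon that bears two oxygens, both in a five-membered ring. In the cyclobutyl member, `[CH:9]1=[C:4](C2CCC2)CCCC1`, C4 bears a carbon of a four-membered ring. The isopropoxy member, `CC(C)O[C:4]1=[CH:9]CCCC1`, has an oxygen on C4, the one member of the seven with that atom there. The propyl member, `CCC[C:4]1=[CH:9]CCCC1`, and the ethyl member, `CC[C:4]1=[CH:9]CCCC1`, have a plain chain that starts with a methylene carbon on C4.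

That sorts the seven into four groups as drawn. Isopropoxy puts oxygen on C4. Ethoxycarbonyl puts a carbonyl carbon on C4. Acetoxymethyl and 1,3-dioxolan-2-yl put on C4 a carbon with single bonds to oxygen. Cyclobutyl, propyl and ethyl put on C4 a carbon with only carbon and hydrogen around it.

What would one make of these groups with no calculation at hand? The forecaster reasoned that nitrous oxide was a weakly reactive dipole that would be helped most by an electron-rich alkene. It reasoned that the oxygen lone pair of the isopropoxy member would push density onto C9, and that this member would have the lowest barrier. The forecaster expected that the alkyl members would come next, with propyl a shade ahead of ethyl. It expected that cyclobutyl would come a little behind them because its branch would get in the way of N3 at C4. The forecaster thought that the ester oxygen of acetoxymethyl would draw density away through one carbon, and that this member would be slower than the alkyl members. It expected that the two oxygens of the 1,3-dioxolan-2-yl member would withdraw still more and that this member would lie higher again. The forecaster reasoned that the conjugated ethoxycarbonyl group would deplete the alkene, and that this member would have the highest barrier.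

Numbers need a common footing. The setting, unless another is named: electronic energy, ωB97M-V/def2-TZVP//B3LYP-D3(BJ)/def2-SVP, the gas phase, with a barrier measured from the separated molecules.

Now the seven barriers. The blind forecast that the barriers would rise in the order the isopropoxy member, the propyl member, the ethyl member, the cyclobutyl member, the acetoxymethyl member, the 1,3-dioxolan-2-yl member and the ethoxycarbonyl member does not hold: in rising order of the barrier in electronic energy above the separated molecules at ωB97M-V/def2-TZVP//B3LYP-D3(BJ)/def2-SVP in the gas phase: the 1,3-dioxolan-2-yl member, 29.1 kcal/mol, and the acetoxymethyl member, 29.2 kcal/mol, and the cyclobutyl member, 29.5 kcal/mol, and the ethoxycarbonyl member, 29.6 kcal/mol, and the propyl member, 29.6 kcal/mol, and the ethyl member, 29.7 kcal/mol, about the same; the isopropoxy member, 33.7 kcal/mol. Across the members the calculation has a range of 4.6 kcal/mol between the lowest and the highest value of the barrier in electronic energy above the separated molecules at ωB97M-V/def2-TZVP//B3LYP-D3(BJ)/def2-SVP in the gas phase in the series. Beside it stands a range of 4.6 kcal/mol between the lowest and the highest value of the barrier in electronic energy above the separated molecules at B3LYP-D3(BJ)/def2-SVP in the gas phase in the series.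

Let us move from the top of the climb to the far end of the reaction, where the product lies. In rising order of the reaction energy in electronic energy between the separate, relaxed molecules of the two sides at ωB97M-V/def2-TZVP//B3LYP-D3(BJ)/def2-SVP in the gas phase: the cyclobutyl member, -14.1 kcal/mol, and the 1,3-dioxolan-2-yl member, -13.6 kcal/mol, and the ethyl member, -13.3 kcal/mol, and the acetoxymethyl member, -13.2 kcal/mol, and the propyl member, -13.2 kcal/mol, about the same; the isopropoxy member, -11.2 kcal/mol; the ethoxycarbonyl member, -8.2 kcal/mol.

Next come the atoms themselves. By bond order is meant the Wiberg bond order in the IAO basis, by charge the IAO charge, at B3LYP-D3(BJ)/def2-SVP. Look at C4, the atom that carries the group. On this atom the calculation has a charge of 0.01 e on C4 at the transition state of the acetoxymethyl member, a charge of -0.05 e on C4 at the transition state of the ethoxycarbonyl member and a charge of 0.00 e on C4 at the transition state of the 1,3-dioxolan-2-yl member. Alongside stand a charge of 0.03 e on C4 at the transition state of the cyclobutyl member, a charge of 0.03 e on C4 at the transition state of the propyl member and a charge of 0.03 e on C4 at the transition state of the ethyl member. The member with oxygen on C4 has a charge of 0.22 e on C4 at the transition state of the isopropoxy member.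

How far have the two new bonds come on the way to the product? The transition state is central in all seven members. Take the member with oxygen on C4: O1-C9 stands at 39% of its change in bond order at the transition state of the isopropoxy member, and N3-C4 stands at 43% of its change in bond order. For the member with a carbonyl carbon on C4, O1-C9 stands at 43% of its change in bond order at the transition state of the ethoxycarbonyl member, and N3-C4 stands at 44% of its change in bond order. With the ethyl chain on C4, O1-C9 stands at 36% of its change in bond order at the transition state of the ethyl member, and N3-C4 stands at 47% of its change in bond order.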